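The bonds to be made and broken are read from the drawn reaction `[N-:3]=[N+:6]=[O:5].CC(=O)OC[C:4]1=[CH:1]CCCC1>>CC(=O)OC[C@@:4]12CCCC[C@@H:1]1[N:3]=[N:6][O:5]2`. As drawn, from left to right, this step is a 1,3-dipolar cycloaddition of nitrous oxide to an alkene. The nitrous oxide is a chain of three atoms with N6 in the middle, N3 at one end and O5 at the other; N3 bears the formal negative charge, N6 bears the formal positive charge, and O5 bears none. The alkene is a cyclohexene whose double bond is C4-C1. C4 carries a methylene group attached to the oxygen of an acetate ester, and C1 carries one hydrogen. Two bonds form: O5-C4 joins the oxygen end of the chain to the carbon with the side chain, and N3-C1 joins the nitrogen end to the carbon with the hydrogen. O5-N6 drops to a single bond, and C4-C1 drops to a single bond. No bond breaks as drawn. The product is bicyclic and bears no formal charges: O5, N6 and N3 stand in a ring fused to the carbocycle at C4 and C1, and both of these carbons are stereocentres as drawn. Every structure stays as optimised in the gas phase; a solvent model changes the energy alone; barriers are heights above the separated molecules; barriers are told in electronic energy, at B3LYP-D3(BJ)/def2-SVP. The barrier of this step is 23.9 kcal/mol in a conductor-like polarizable continuum model of acetonitrile, 22.7 kcal/mol in the SMD (solvation model based on density) continuum model of acetonitrile, a shift of -1.2 kcal/mol with the change of model. Among the steps counted for the class, 284 in all, the median shift of the barrier is -1.5 kcal/mol; eight of ten lie between -1.9 kcal/mol and -1.2 kcal/mol; this step, itself counted, lies at the upper edge of that span. With a further step of the class in view, the estimate of the barrier in the SMD model of acetonitrile is the value in the conductor-like model of acetonitrile less 1.5 kcal/mol; the margin on that is 0.4 kcal/mol, the span's greatest distance from the median; what the margin covers is the shift's spread among the counted steps, not a model's error. This step's barrier by the rule is 23.9 kcal/mol less 1.5 kcal/mol, which is 22.4 kcal/mol, while the SMD model of acetonitrile gives 22.7 kcal/mol, so that 0.3 kcal/mol lies between the two, inside the margin; had nothing been taken off, 1.2 kcal/mol would lie between the two.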